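I start with what is drawn. The ring partner is `Cl[C:2]1=[CH:8]CC[CH:5]=[CH:1]1`, a six-membered ring with two double bonds in a row. The conjugated chain runs C8, C2, C1, C5. The chlorine sits on C2, an inner atom of that chain. C8 is the chain end next to the chlorinated carbon. C5 is the other end, with C1 between it and C2. The two ends are tied to each other by two saturated ring carbons. The second molecule is `[CH2:4]=[O:9]`, just a methylene carbon C4 doubly bonded to O9.

Now the fork. The small molecule can add across the chain ends in two orientations. On path 1, C8-C4 forms and C5-O9 forms, giving `Cl[C:2]1=[CH:1][C@H:5]2CC[C@@H:8]1[CH2:4][O:9]2`. On path 2, C5-C4 forms and C8-O9 forms, giving `Cl[C:2]1=[CH:1][C@@H:5]2CC[C@H:8]1[O:9][CH2:4]2`. In both products the remaining double bond lies between C1 and C2, and C2-C8, C1-C5 and C4-O9 each drop to a single bond. I commit to that: same atoms, same kind of bicyclic ether, only the orientation differs.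

What would one say from the structures alone? The forecaster reasoned that the carbonyl carbon is the electrophilic end and that its bond to the ring would form well before the carbon-oxygen bond. It reasoned that the three chain carbons left over would then carry cation-like character. On path 1 the chlorine should sit at an end of that three-carbon unit, where its lone pair could donate into the charge. On path 2 the chlorine would sit on the middle carbon, where the forecaster thought that only its inductive pull would remain. The forecaster expected that path 1 would have the lower barrier, by a moderate margin.

Before any energy I fix the convention: the level is ωB97M-V/def2-TZVP//B3LYP-D3(BJ)/def2-SVP in the gas phase and the energies are given in electronic energy, unless something else is named; a barrier is counted from the separated molecules. On which orientation comes first, the blind forecast that path 1 would have the lower barrier holds: the barrier in electronic energy above the separated molecules at ωB97M-V/def2-TZVP//B3LYP-D3(BJ)/def2-SVP in the gas phase on path 1, 19.1 kcal/mol, is lower than that on path 2, 21.7 kcal/mol. As to the size of the difference, the blind forecast of 2.0 kcal/mol for the gap by which path 1 would lie below the other, both barriers taken in electronic energy above the separated molecules at ωB97M-V/def2-TZVP//B3LYP-D3(BJ)/def2-SVP in the gas phase, came out 0.6 kcal/mol too small, which counts as a hit.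

Now I go to the saddle points, one at a time. One definition is needed here: by bond order is meant the Wiberg bond order in the IAO basis, at B3LYP-D3(BJ)/def2-SVP. The optimised structure has C8-C4 at 2.01 Å and C5-O9 at 2.13 Å at the transition state of path 1. In terms of progress, C8-C4 stands at 49% of its change in bond order, and C5-O9 stands at 30% of its change in bond order. I note the sequence: at the transition state of path 1, C5-O9 is less advanced than C8-C4. On its place along the way, the transition state of path 1 is early.

Then the other orientation. Its saddle point shows C5-C4 at 2.04 Å and C8-O9 at 2.07 Å at the transition state of path 2. There C5-C4 stands at 47% of its change in bond order, and C8-O9 stands at 33% of its change in bond order. For this one, the transition state of path 2 is central.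

What about the product side? In the calculation, the reaction energy in electronic energy between the separate, relaxed molecules of the two sides at ωB97M-V/def2-TZVP//B3LYP-D3(BJ)/def2-SVP in the gas phase on path 1, -25.3 kcal/mol, and that on path 2, -24.9 kcal/mol, are about the same.

I check the geometry's own method as well: the barrier in electronic energy above the separated molecules at B3LYP-D3(BJ)/def2-SVP in the gas phase on path 2, 16.3 kcal/mol, is higher than that on path 1, 13.5 kcal/mol.

Now the verdict. Computed from the common zero, the barrier in electronic energy above the separated molecules at ωB97M-V/def2-TZVP//B3LYP-D3(BJ)/def2-SVP in the gas phase of path 2 lies 2.6 kcal/mol above that of path 1. I close the problem: path 1 is favoured over path 2, of the paths computed.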